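`CC(C)(C)O[C:3](=[CH2:4])[CH-:8][N+:6](C)=[CH2:9]>>CC(C)(C)O[C:3]1=[CH:8][N:6](C)[CH2:9][CH2:4]1`

`C[N+:6]([CH-:8][C:3](C1OCCO1)=[CH2:4])=[CH2:9]>>C[N:6]1[CH:8]=[C:3](C2OCCO2)[CH2:4][CH2:9]1`

One class holds both reactions shown: taken from left to right as drawn, either one is a 1,5-electrocyclisation of a C-vinyl azomethine ylide.

Single change between the two: the group on C3, tert-butoxy in the tert-butoxy member, 1,3-dioxolan-2-yl in the 1,3-dioxolan-2-yl member. Each left-hand side is an open chain with two formal charges. N6 carries the plus charge and a double bond to the methylene C9. C8 carries the minus charge and links N6 to C3. C3 has a double bond to the methylene C4. Each right-hand side is an uncharged five-membered ring with one nitrogen in it. Going round that ring, for both members: N6, C8, C3, C4, C9. New bond: C9-C4, a single bond, and it closes the ring. C8-C3 rises to a double bond. C3-C4 drops to a single bond. N6-C9 drops to a single bond. No bond between labelled atoms is gone outright. The changed group sits directly on C3 on both sides: an atom whose bonds change, and the neighbour of C4, one end of the new bond. The tert-butoxy group is attached there through its oxygen, the 1,3-dioxolan-2-yl group through the ring carbon between its two oxygens.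

Two reaction energies within 1.0 kcal/mol of each other are too close to call; otherwise the more negative one is named as the lower; the structures of reactants and products were optimised once, at B3LYP-D3(BJ)/def2-SVP, and both levels use them; gas phase and electronic energy are common to the four reaction energies; a reaction energy is, for both members, the difference between the reactant and the product, each at its lowest located minimum, left-hand side subtracted from right-hand side. The reaction energies at B3LYP/def2-SVP are -36.2 kcal/mol (the tert-butoxy member) and -40.6 kcal/mol (the 1,3-dioxolan-2-yl member), so that the 1,3-dioxolan-2-yl member lies 4.4 kcal/mol lower. At B3LYP-D3(BJ)/def2-SVP the tert-butoxy member shows a reaction energy of -35.6 kcal/mol, the 1,3-dioxolan-2-yl member one of -39.5 kcal/mol; the 1,3-dioxolan-2-yl member's reaction energy is the lower of the two, by 3.9 kcal/mol. The difference, the 1,3-dioxolan-2-yl member's reaction energy less the tert-butoxy member's, is itself a reaction energy: that of a formal exchange, the 1,3-dioxolan-2-yl member's reaction run forwards and the tert-butoxy member's run backwards. On going from B3LYP/def2-SVP to B3LYP-D3(BJ)/def2-SVP the reaction energy of the tert-butoxy member shifts by +0.6 kcal/mol, the one of the 1,3-dioxolan-2-yl member by +1.1 kcal/mol; that takes the difference from -4.4 kcal/mol to -3.9 kcal/mol: a change of 0.5 kcal/mol. For 122 pairs from 78 reactions of the class, by size, reaction energies shift by 0.6 kcal/mol in the median and differences change by 0.2 kcal/mol; eight in ten differences change by no more than 0.7 kcal/mol; 107 pairs can be ranked at B3LYP/def2-SVP, and at B3LYP-D3(BJ)/def2-SVP the ranking is unchanged in 105, reversed in none and lost, as too close, in 2; this pair is part of that count. If a further pair from the class is to be judged, the difference at B3LYP/def2-SVP is kept as the estimate at B3LYP-D3(BJ)/def2-SVP, with 0.7 kcal/mol either way covering eight cases out of ten; the lower member stays the lower in 105 of 107 pairs that can be ranked; single reaction energies are shifted at least twice as much, 0.6 kcal/mol against 0.2 kcal/mol in the median; agreement between the two settings is counted; the accuracy of either level is a separate matter. The rule, applied to this pair, misses by 0.5 kcal/mol, within the 0.7 kcal/mol allowed; at B3LYP/def2-SVP as at B3LYP-D3(BJ)/def2-SVP, the lower reaction energy belongs to the 1,3-dioxolan-2-yl member.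

How often such an estimate holds was counted on some computed cases of the class; for further cases it may hold less often.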